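`C[C:10](C)=[CH:5]C(F)F.C1CC1[C:7](=[O:4])[O:9][OH:6]>>C[C:10]1(C)[C@@H:5](C(F)F)[O:6]1.C1CC1[C:7]([OH:4])=[O:9]`

`C[C:10](C)=[CH:5]C(F)(F)F.C1CC1[C:7](=[O:4])[O:9][OH:6]>>C[C:10]1(C)[C@@H:5](C(F)(F)F)[O:6]1.C1CC1[C:7]([OH:4])=[O:9]`

The pair shown is made of two reactions of a single class: from left to right as drawn, an epoxidation of an alkene by a peracid (the Prilezhaev reaction) each time.

The single change between the two structures lies on C5: the group bonded there is a difluoromethyl group in the difluoromethyl member and a trifluoromethyl group in the trifluoromethyl member, where a third fluorine takes the place of that group's hydrogen. The left-hand side of each reaction holds two separate molecules. One is an alkene with a double bond C10-C5; C10 carries two methyl groups, and C5 carries one hydrogen and the varied group. The other is a peracid, in which a cyclopropane ring is bonded to C7, C7 is double-bonded to O4 and single-bonded to O9, O9 is bonded to O6, and O6 carries H6. The right-hand side again holds two molecules: an epoxide, whose three-membered ring consists of C10, C5 and O6, and a carboxylic acid, in which the former H6 sits on O4. In both members the new bonds are C10-O6, C5-O6 and H6-O4, and the bonds O6-H6 and O6-O9 are gone. C10-C5 drops to a single bond, C7-O4 drops to a single bond, and O9-C7 rises to a double bond. The varied group sits directly on C5, an atom whose bonds change: on an alkene carbon on the left-hand side and on a ring carbon, bonded to O6, on the right-hand side.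

Structures are not part of the comparison: reactants and products are those of B3LYP-D3(BJ)/def2-SVP, and so are the harmonic frequencies; right-hand side less left-hand side, taken between the separate, relaxed molecules of the two sides: that is either member's reaction energy; lower means more negative or less positive, and a lower member is named only where the two differ by more than 1.0 kcal/mol; only the kind of energy changes; level and medium stay B3LYP-D3(BJ)/def2-SVP and the gas phase; a molecule's zero-point-corrected energy takes in, beside the electronic energy, the energy that its harmonic vibrations keep at absolute zero.

The difluoromethyl member has a reaction energy of -50.3 kcal/mol in electronic energy, the trifluoromethyl member one of -48.7 kcal/mol, so that the difluoromethyl member lies 1.6 kcal/mol lower.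

In the zero-point-corrected energy the difluoromethyl member shows a reaction energy of -49.1 kcal/mol, the trifluoromethyl member one of -47.3 kcal/mol: a difference of 1.8 kcal/mol, and the difluoromethyl member lies lower.

On paper, the trifluoromethyl member's reaction forwards and the difluoromethyl member's backwards add up to an exchange, whose energy is the trifluoromethyl member's reaction energy less the difluoromethyl member's.

Between electronic energy and the zero-point-corrected energy the shifts in reaction energy are +1.2 kcal/mol for the difluoromethyl member, +1.4 kcal/mol for the trifluoromethyl member; the difference reads +1.6 kcal/mol in electronic energy and +1.8 kcal/mol in the zero-point-corrected energy and so changes by 0.2 kcal/mol.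

For this class the count runs over 570 pairs, which draw on 412 reactions: 0.1 kcal/mol is the median size of a difference's change, 1.5 kcal/mol that of a reaction energy's shift; in eight pairs out of ten the change is 0.2 kcal/mol or less; for the 314 pairs that can be ranked in electronic energy, the ranking in the zero-point-corrected energy is the same in 288, reversed in none and too close to call in 26; this pair is part of that count.

Given a further pair from this class, estimate the difference in the zero-point-corrected energy by the one in electronic energy; eight times out of ten the two lie within 0.2 kcal/mol; the lower member stays the lower in 288 of 314 pairs that can be ranked; single reaction energies are shifted at least twice as much, 1.5 kcal/mol against 0.1 kcal/mol in the median; whether the harmonic treatment is right in itself, these counts do not say.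

The rule, applied to this pair, misses by 0.2 kcal/mol, within the 0.2 kcal/mol allowed; the ranking is the same both times: the difluoromethyl member lies lower in electronic energy and in the zero-point-corrected energy.

How often such an estimate holds was counted on some computed cases of the class; for further cases it may hold less often.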